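Each reacting atom carries its own substituents in the reaction as drawn, `C[Si](C)(C)C/[C:5](=[N:4]\C)[O:8][C:2](C)=O>>C[Si](C)(C)C[C:5]([N:4](C)[C:2](C)=O)=[O:8]`. As drawn, from left to right, this step is a Mumm rearrangement.

The reactant, `C/[N:4]=[C:5](\C[Si](C)(C)C)[O:8][C:2](C)=O`, is an open chain of four reacting atoms, N4, C5, O8 and C2, with N4 and C2 at its two ends. C5 carries a double bond to N4, a single bond to O8 and a trimethylsilylmethyl group, and it bears no hydrogen. The methylene carbon of that group joins C5 to a silicon atom, which also holds three methyl groups. N4 bears one methyl group besides its double bond to C5, and it has no hydrogen either. O8 links C5 to C2, the carbonyl carbon of an acetyl group, so C2 bears a methyl group, a carbonyl oxygen and O8. Neither side of the reaction contains a ring. Both sides hold the same atoms, so one molecule rearranges, with no second partner.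

Four bonds change. N4-C2 forms and O8-C2 breaks, so the acetyl group passes from oxygen to nitrogen. C5-O8 rises to a double bond, and C5-N4 drops to a single bond. The silicon atom, its methylene carbon and the carbonyl oxygen on C2 keep their bonds throughout. New in the product, `C[C:2](=O)[N:4](C)[C:5](=[O:8])C[Si](C)(C)C`, is an imide: N4 now carries the acetyl group beside its methyl group and C5, and O8 is a carbonyl oxygen on C5.

Both barriers are electronic energies in the gas phase, counted from the reactant at its lowest located minimum, on geometries from B3LYP-D3(BJ)/def2-SVP. This step's barrier is 17.7 kcal/mol at B3LYP-D3(BJ)/def2-SVP and 18.0 kcal/mol at B3LYP-D3(BJ)/def2-TZVP: it moves by +0.3 kcal/mol. Of its class 39 steps are computed alike: for them that move has a median of 0.0 kcal/mol, and eight of ten lie between -0.5 kcal/mol and +0.5 kcal/mol: this step lies inside that span. A small median move, 0.0 kcal/mol: on a next step of this class computed alike allow for 0.5 kcal/mol around the barrier at B3LYP-D3(BJ)/def2-SVP with the median added: so near the sum came to the barrier at B3LYP-D3(BJ)/def2-TZVP in eight of ten or more of these steps. Held against this step: the sum, 17.7 kcal/mol, lies 0.3 kcal/mol from the barrier at B3LYP-D3(BJ)/def2-TZVP, 18.0 kcal/mol: inside the allowance.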